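`C[SiH2:8][CH2:2]/[CH:6]=[CH:9]/c1cc(F)cc(F)c1`

Si8-C9 has to be made and Si8-C2 has to be broken in this reaction, drawn here with its labelled atoms: `C[SiH2:8][CH2:2]/[CH:6]=[CH:9]/c1cc(F)cc(F)c1>>C[SiH2:8][C@@H:9](c1cc(F)cc(F)c1)[CH:6]=[CH2:2]`. As drawn, from left to right, this step is a 1,3-silyl shift of an allylsilane.

What is the starting molecule? Si8 carries a methyl group and two hydrogens, and its fourth bond goes to C2, a methylene carbon. C2 is joined to C6, and C6 is doubly bonded to C9. C6 and C9 bear one hydrogen each. C9 also bears the aryl group, a phenyl ring with fluorine at both meta positions. As drawn, the double bond is trans: C2 and the aryl group stand on opposite sides of it.

What does the product look like? Si8 still carries its methyl group and its two hydrogens, and its fourth bond now goes to C9. C9 has become a saturated carbon with four different substituents: Si8, the aryl group, one hydrogen and C6. It is a stereocentre, drawn with one configuration. C6 still bears one hydrogen and is now doubly bonded to C2, which has become a terminal methylene end.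

What happens to the three carbons between these two ends? The chain C2, C6, C9 stays connected throughout. C2-C6 rises to a double bond, and C6-C9 drops to a single bond. No hydrogen changes its carbon: C2 bears two on both sides of the arrow, C6 one, and C9 one. The silicon atom passes from one end of the chain to the other, with its methyl group and hydrogens still on it.

Which groups stand at the reacting atoms? The aryl group stands on C9, the carbon that receives the silicon atom. C2, the carbon that the silicon atom leaves, bears hydrogens and no other substituent. C6, the middle carbon, bears one hydrogen. The two fluorine atoms sit on the ring and stand at none of the reacting atoms.

A path was followed from the saddle point down to both ends. How far have Si8-C9 and Si8-C2 come at that saddle point, and where does this step stand among others of its class?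

A bond's progress is the share made of its change in Wiberg bond order from end to end of the path; the energies, electronic, in the gas phase, at B3LYP-D3(BJ)/def2-SVP, count from the minimum at the reactant end of the path. The barrier comes to 46.6 kcal/mol, the reaction energy to +5.4 kcal/mol. The saddle point in numbers: Si8-C9 2.41 Å (bond order 0.21) and Si8-C2 2.42 Å (bond order 0.22).

On the mean the two forming and breaking bonds have come 50% of their way at the saddle point; the 181 steps of its class computed alike show a median of 51%, eight of ten between 49% and 53%: this step lies at the lower edge of that span, within a point of its end. These steps split at their median reaction energy, +4.2 kcal/mol: the less uphill half has its saddle points at a median of 51%, the other half at 53%: in this class the bonds have come less far at the saddle points of the less uphill steps; this step is of the more uphill half. Three classes computed alike, in the order of their median reaction energies, each with that median and with the median of how far the bonds have come at its saddle points: a 1,3-dipolar cycloaddition of a nitrile sulfide to an alkyne, 395 steps: -75.2 kcal/mol, 18%; a 1,3-dipolar cycloaddition of a nitrone to an alkene, 407 steps: -20.2 kcal/mol, 39%; this step's class, 181 steps: +4.2 kcal/mol, 51%. In 0 of every 100 steps of this step's class the bond that stands in Si8-C9's place is further along at the saddle point than the one in Si8-C2's, in 98 the other way round; in 2 the two are level or no call can be made; in this step Si8-C2 is the further along. On a next step of this step's class allow for 2 points to either side of the class's median: eight of ten or more of its steps lie within that; less far the less uphill that next step is.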